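The bonds that have to form in `[CH:8]#[N+:2][NH-:3].CC[C:7]#[C:1]C(=O)OC>>CC[c:7]1[nH:3][n:2][cH:8][c:1]1C(=O)OC` are C8-C1 and N3-C7, and none has to break outright. The step drawn here, read from left to right, is a 1,3-dipolar cycloaddition of a nitrile imine to an alkyne. The nitrile imine `[CH:8]#[N+:2][NH-:3]` is a chain of three heavy atoms, C8, N2 and N3. C8 carries one hydrogen and is joined to N2 by a triple bond. N2 carries the formal positive charge and bears no hydrogen. N3, joined to N2 by a single bond, carries the formal negative charge and one hydrogen. The two ends of this chain, C8 and N3, are the atoms that take up the new bonds. The alkyne `CC[C:7]#[C:1]C(=O)OC` has its triple bond between C1 and C7. C1 carries a methyl ester group, attached through its carbonyl carbon, and C7 carries an ethyl group, so neither alkyne carbon bears hydrogen. The pairing as drawn joins C8 to the ester-bearing carbon C1 and N3 to the ethyl-bearing carbon C7. Both triple bonds are given up in the same step: with the new ring written in localised bonds, C8-N2 drops to a double bond and C1-C7 drops to a double bond. The product `CC[c:7]1[nH:3][n:2][cH:8][c:1]1C(=O)OC` is a neutral pyrazole, a five-membered ring of C7, N3, N2, C8 and C1, with no formal charge left on N2 or N3. In it N3 bears its hydrogen and the new bond to C7, while C8 bears its hydrogen and the new bond to C1. The geometries come from B3LYP-D3(BJ)/def2-SVP; the barriers, electronic energies in the gas phase, count from the separated molecules. Between B3LYP-D3(BJ)/def2-SVP and ωB97M-V/def2-TZVP this step's barrier moves by +2.5 kcal/mol: from 3.7 kcal/mol to 6.2 kcal/mol. Among the 103 steps of its class computed alike the median move is +3.5 kcal/mol; between +2.6 kcal/mol and +4.8 kcal/mol lie eight of ten: this step lies under the lower end of that span. The barrier at B3LYP-D3(BJ)/def2-SVP with the class's median added came within 1.3 kcal/mol of the barrier at ωB97M-V/def2-TZVP in eight of ten or more of these steps: allow for as much on a next step of the class. On this step itself 3.7 kcal/mol with the median added gives 7.2 kcal/mol, 1.0 kcal/mol from the 6.2 kcal/mol at ωB97M-V/def2-TZVP: within that allowance.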